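Start with the groups on the reacting atoms in this reaction as drawn: `CO[C:2](=[CH2:6])[CH-:5][N+:7]#[C:3]c1ccccc1>>CO[C:2]1=[CH:5][N:7]=[C:3](c2ccccc2)[CH2:6]1`. Take C3: it carries a phenyl ring and is triply bonded to N7, the atom with the formal plus charge. On the other side of N7 you find C5, which carries one hydrogen and the formal minus charge. C5 is bonded to C2. C2 carries a methoxy group and is double-bonded to C6, a methylene end. So you are looking at a chain of five atoms, C6, C2, C5, N7 and C3, with the phenyl ring on one terminus and two hydrogens on the other.

As drawn, from left to right, this step is a 1,5-electrocyclisation of a C-vinyl nitrile ylide.

Now lay the two drawings side by side. You can read the new bond straight off them: C3-C6 forms, and it joins the two termini of the chain. The product as drawn holds a five-membered ring. Three more differences show up in the drawings. C2-C6 drops to a single bond. C5-C2 rises to a double bond. C3-N7 goes from a triple bond to a double bond. The formal charges on C5 and N7 are gone from the drawing of the product, while the phenyl ring stays on C3 and the methoxy group stays on C2.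

Two conventions before you follow the path. Unless something else is named, an energy here is an electronic energy at B3LYP-D3(BJ)/def2-SVP in the gas phase and a barrier is counted from the minimum at the reactant end of the path. Bond orders are Wiberg bond orders in the IAO basis.

Keep your eye on C3 and C6, the two atoms of the new bond. How far apart do they stand on the climb? 24% of the way along the stretch of the path in which the bonds change, the electronic energy at B3LYP-D3(BJ)/def2-SVP in the gas phase lies 12.2 kcal/mol above the minimum at the reactant end of the path; C3-C6 measures 2.50 Å (bond order 0.24).

How high is the climb at its top? The calculation arrives at a barrier of 12.5 kcal/mol at B3LYP-D3(BJ)/def2-SVP in the gas phase, in electronic energy, above the minimum at the reactant end of the path. Right beside it stands a barrier of 11.2 kcal/mol at ωB97M-V/def2-TZVP//B3LYP-D3(BJ)/def2-SVP in the gas phase, in electronic energy, above the minimum at the reactant end of the path.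

Where does the transition state lie on the stretch you are following? 31% of the stretch of the path in which the bonds change lies before the transition state.

How far has the bond change come at that point? Judged by how far the bond change has come at the transition state, 25% (under 40% early, over 60% late), the transition state is early; the per cent of the stretch says where it lies on the way, which is another measure. For the route as a whole, the path runs in one stage.

Now go past the transition state and look at the same two atoms again. What has become of C3 and C6 on the other side of it? 49% of the way along the stretch of the path in which the bonds change, the electronic energy at B3LYP-D3(BJ)/def2-SVP in the gas phase lies 9.6 kcal/mol above the minimum at the reactant end of the path; C3-C6 measures 2.22 Å (bond order 0.52).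

Mind you, the point at 49% of that stretch is not the path's end: its energy stands 48.7 kcal/mol above the minimum at the product end of the path. The step has a reaction energy of -39.1 kcal/mol at B3LYP-D3(BJ)/def2-SVP in the gas phase, in electronic energy, between the minima at the two ends of the path.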